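`C/[CH:1]=[CH:6]/[CH:9]=[CH:8]\[C:5](C1CCC1)=[C:3]=O`

Question: for the reaction below, which bonds change, where on the path does the transition state lie, and how high is the barrier?

Answer: C1 carries a methyl group and a hydrogen, C5 carries a cyclobutyl group, and C3, the central carbon of the ketene unit, carries the oxygen; the reaction as drawn is `C/[CH:1]=[CH:6]/[CH:9]=[CH:8]\[C:5](C1CCC1)=[C:3]=O>>C[C@H:1]1[CH:6]=[CH:9][CH:8]=[C:5](C2CCC2)[C:3]1=O`. On the left the open chain runs C1, C6, C9, C8, C5, C3, with carbon-carbon double bonds at C6-C1, C8-C9 and C3-C5, and C6, C9 and C8 each carry one hydrogen. C3 and C1 stand at the two ends of this six-carbon stretch, so joining them gives the ring. On the right the ring has six atoms, all carbon, and the oxygen stays on C3 as a carbonyl group. The cyclobutyl ring has four atoms and is drawn unchanged on both sides, and so is the methyl group.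

The step drawn here, read from left to right, is a six-electron ring closure of a dienylketene to a cyclohexa-2,4-dienone.

One bond forms, C3-C1, and it closes the ring. C5-C8 rises to a double bond, as does C9-C6. C3-C5 drops to a single bond, as do C8-C9 and C6-C1. In the ring C1 then carries the methyl group, a hydrogen, C6 and C3.

Now to the calculation. The level is B3LYP-D3(BJ)/def2-SVP in the gas phase and the energies are given in electronic energy, unless something else is named; a barrier is counted from the minimum at the reactant end of the path. The bond orders are of Wiberg's kind, in the IAO basis and the charges are IAO charges.

Where does the transition state lie? The transition state comes at 40% of the stretch of the path in which the bonds change. The path has a single stage.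

How far has the bond change come at that point? Judged by how far the bond change has come at the transition state, 27% (under 40% early, over 60% late), the transition state is early; the per cent of the stretch says where it lies on the way, which is another measure.

How high is the barrier? The calculation gives a barrier of 5.6 kcal/mol in electronic energy above the minimum at the reactant end of the path at B3LYP-D3(BJ)/def2-SVP in the gas phase. Beside it stands a barrier of 9.2 kcal/mol in electronic energy above the minimum at the reactant end of the path at ωB97M-V/def2-TZVP//B3LYP-D3(BJ)/def2-SVP in the gas phase.

Along the path, the atoms to watch are C3 and C1, the two ends of the new bond. 40% into the stretch of the path in which the bonds change, the electronic energy at B3LYP-D3(BJ)/def2-SVP in the gas phase stands at 5.6 kcal/mol above the minimum at the reactant end of the path; C3-C1 is 2.22 Å long (bond order 0.27).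

At what point of the stretch has C3-C1 gone through half of its change? C3-C1 reaches half of its change at 56% of the stretch of the path in which the bonds change.

Then C3 and C1 once more: 98% into the stretch of the path in which the bonds change, the electronic energy at B3LYP-D3(BJ)/def2-SVP in the gas phase stands at 18.6 kcal/mol below the minimum at the reactant end of the path; C3-C1 is 1.63 Å long (bond order 0.90).

The point at 98% of that stretch is not the path's end: its energy stands 11.9 kcal/mol above the minimum at the product end of the path. The step as a whole carries a -30.5 kcal/mol reaction energy in electronic energy between the minima at the two ends of the path at B3LYP-D3(BJ)/def2-SVP in the gas phase.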